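`COC(=O)O[CH2:2][C:5](=O)[CH:7]=[N+:9]=[N-:1]`

A methyl carbonate group, joined through its oxygen to the methylene carbon C2, sits next to the ketone carbon C5, and on the other side of C5 stands C7, which carries one hydrogen and the diazo group: `COC(=O)O[CH2:2][C:5](=O)[CH:7]=[N+:9]=[N-:1]>>COC(=O)O[CH2:2][CH:7]=[C:5]=O.[N:9]#[N:1]`. The step drawn here, read from left to right, is a Wolff rearrangement. The starting material is a diazo ketone: C5 bears the carbonyl oxygen and has C2 and C7 as its two carbon neighbours, while N9 carries the formal positive charge and N1 the formal negative one. On the way to the products, two bonds break and one forms. C7-N9 breaks, and N9 departs with N1 as a nitrogen molecule, the two atoms joined by a triple bond. C2-C5 breaks as well, and C2, with its carbonate oxygen, shifts from C5 onto C7, where C2-C7 is the new bond. C5-C7 rises to a double bond, which gives a ketene: C5 now has double bonds to C7 and to oxygen, and C7 bears C2 and one hydrogen. Geometries from B3LYP-D3(BJ)/def2-SVP; on them electronic energies in the gas phase, barriers from the reactant at its lowest located minimum. Between B3LYP/def2-SVP and B3LYP-D3(BJ)/def2-SVP this step's barrier moves by -0.2 kcal/mol: from 46.0 kcal/mol to 45.8 kcal/mol. Of its class 107 steps are computed alike: for them that move has a median of 0.0 kcal/mol, and eight of ten lie between -0.8 kcal/mol and +0.7 kcal/mol: this step lies inside that span. The class's median move is small, 0.0 kcal/mol, so it is the allowance that counts; for a next step of this class computed alike, add the class's median to its barrier at B3LYP/def2-SVP and allow 0.8 kcal/mol either way for the barrier at B3LYP-D3(BJ)/def2-SVP: in the class itself that held for eight of ten or more of the steps. If nothing is added, this step's barrier at B3LYP/def2-SVP is 0.2 kcal/mol off the one at B3LYP-D3(BJ)/def2-SVP; adding the median gives 46.0 kcal/mol and leaves 0.2 kcal/mol: within the allowance. This step is one of the 107 steps counted. With the geometries unchanged, a better level, ωB97M-V/def2-TZVP, gives this step a barrier of 37.2 kcal/mol.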